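The bonds to be made and broken carry their atom labels in the reaction as drawn: `Cl[c:3]1o[cH:8][cH:6][cH:1]1.C1CC1[CH:9]=[O:2]>>Cl[C@:3]12O[C@H:8]([CH:6]=[CH:1]1)[O:2][C@H:9]2C1CC1`. As drawn, from left to right, this step is a hetero-Diels-Alder reaction of a diene with a heterodienophile.

Two bonds have to be made: C3-C9 and C8-O2. No sigma bond is cut outright; the change lies in the multiple bonds. C3-C1 drops to a single bond, C6-C8 drops to a single bond, and C9-O2 drops to a single bond, while C1-C6 rises to a double bond.

The diene is `Cl[c:3]1o[cH:8][cH:6][cH:1]1`, a furan, with a ring of five atoms: C3, C1, C6, C8 and the ring oxygen. Its two ends are C3 and C8, and the ring oxygen links them directly. C3 carries the chlorine and no hydrogen, while C8, C6 and C1 each carry one hydrogen. The heterodienophile is `C1CC1[CH:9]=[O:2]`, an aldehyde. Its carbon, C9, carries one hydrogen and a cyclopropane ring, and its oxygen, O2, is bonded to C9 alone. The chlorine stays on C3 and the cyclopropane ring stays on C9 from one side of the reaction to the other.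

The product is `Cl[C@:3]12O[C@H:8]([CH:6]=[CH:1]1)[O:2][C@H:9]2C1CC1`, a bridged bicycle with C3 and C8 as its bridgeheads. Three bridges join them: the old ring oxygen, the pair C1 and C6, and the new pair C9 and O2. C3 now bears chlorine, oxygen and two ring carbons, and C8 bears two oxygens and one hydrogen. As drawn, C3, C8 and C9 are stereocentres.

Gas phase, electronic energies, barriers from the separated molecules; the geometries come from B3LYP-D3(BJ)/def2-SVP. The path computed for this step runs through the exo saddle point, though the endo one is lower in energy. Between B3LYP-D3(BJ)/def2-SVP and ωB97M-V/def2-TZVP this step's barrier moves by +1.4 kcal/mol: from 26.7 kcal/mol to 28.1 kcal/mol. Eight of ten of the 638 steps of its class computed alike show a move between +1.3 kcal/mol and +9.4 kcal/mol, with a median of +5.2 kcal/mol: this step lies inside that span. In eight of ten or more of these steps the class's median, added to the barrier at B3LYP-D3(BJ)/def2-SVP, gave the barrier at ωB97M-V/def2-TZVP to within 4.2 kcal/mol: on a next step of the class computed alike allow for that much. On this step itself 26.7 kcal/mol with the median added gives 31.9 kcal/mol, 3.8 kcal/mol from the 28.1 kcal/mol at ωB97M-V/def2-TZVP: within that allowance.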